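Exam question: for the step `COC(=O)[C:3]1=[C:2](c2c(F)c(F)c(F)c(F)c2F)[N:5](C)[C:1](=[O:8])[C:6]1=[O:10]>>COC(=O)[C:3](/[C:2](c1c(F)c(F)c(F)c(F)c1F)=[N:5]/C)=[C:6]=[O:10].[C-:1]#[O+:8]`, what barrier and what reaction energy does each of three levels of theory give when the structures are optimised at only one of them?

Two bonds have to break, N5-C1 and C1-C6, and no new bond between separate atoms has to form. Both of these bonds end at C1, which leaves with O8 as carbon monoxide. The five-membered ring of N5, C1, C6, C3 and C2 is thereby opened, and the remaining chain runs from C6 through C3 and C2 to N5. The bonds along this chain change as well: N5-C2 rises to a double bond, C3-C2 drops to a single bond, and C6-C3 rises to a double bond; in the departing carbon monoxide, C1-O8 rises to a triple bond. The substituents stay where they are: the ester group on C3, the pentafluorophenyl group on C2, the methyl group on N5 and O10 on C6.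

The step drawn here, read from left to right, is a loss of carbon monoxide from a pyrrole-2,3-dione to an imidoylketene.

The saddle point of this step and the minima on both sides were optimised at B3LYP-D3(BJ)/def2-SVP, and PBE0-D3(BJ)/def2-SVP and ωB97X-D/def2-SVP enter as single points on those same structures. How high is the barrier at the level of the geometry? What do the two single-point levels give for it? What do all three give for the reaction energy, and how large is the shift of each barrier against the geometry's own level?

Barriers are counted from the reactant at its lowest located minimum; unless something else is named they are given in electronic energy, in the gas phase, at B3LYP-D3(BJ)/def2-SVP. Starting with the structures' own level, the calculation arrives at a barrier of 43.8 kcal/mol in electronic energy above the reactant at its lowest located minimum at B3LYP-D3(BJ)/def2-SVP in the gas phase. With the energies taken afresh on those structures, the first single point yields a barrier of 51.3 kcal/mol in electronic energy above the reactant at its lowest located minimum at PBE0-D3(BJ)/def2-SVP//B3LYP-D3(BJ)/def2-SVP in the gas phase. The second single point yields a barrier of 50.1 kcal/mol in electronic energy above the reactant at its lowest located minimum at ωB97X-D/def2-SVP//B3LYP-D3(BJ)/def2-SVP in the gas phase.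

Now the energy of the whole step, from the ring to carbon monoxide and the imidoylketene. The level of the structures gives a reaction energy of 37.2 kcal/mol in electronic energy between the separate, relaxed molecules of the two sides at B3LYP-D3(BJ)/def2-SVP in the gas phase. The first single point comes to a reaction energy of 45.9 kcal/mol in electronic energy between the separate, relaxed molecules of the two sides at PBE0-D3(BJ)/def2-SVP//B3LYP-D3(BJ)/def2-SVP in the gas phase. The second comes to a reaction energy of 38.9 kcal/mol in electronic energy between the separate, relaxed molecules of the two sides at ωB97X-D/def2-SVP//B3LYP-D3(BJ)/def2-SVP in the gas phase.

That leaves the shifts of the barrier, taken in the same order of levels. In electronic energy in the gas phase, the change from B3LYP-D3(BJ)/def2-SVP to PBE0-D3(BJ)/def2-SVP//B3LYP-D3(BJ)/def2-SVP raises the barrier, counted from the reactant at its lowest located minimum, by 7.5 kcal/mol. In electronic energy in the gas phase, the change from B3LYP-D3(BJ)/def2-SVP to ωB97X-D/def2-SVP//B3LYP-D3(BJ)/def2-SVP raises the barrier, counted from the reactant at its lowest located minimum, by 6.3 kcal/mol. Outside that comparison, ωB97M-V/def2-TZVP, which benchmarks usually find more accurate, gives this step a barrier of 41.0 kcal/mol and a reaction energy of +26.2 kcal/mol on the same geometries.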